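The forecaster thought first of an insertion: it pictured the carbonyl carbon of the acid being pushed into a carbon-carbon single bond of the other molecule. Before retelling the rest, I set down what the drawings themselves show.

The reactants are acetic acid, `C[C:5](O)=[O:8]`, and the imino aldehyde `[H]/N=[CH:4]\[CH:3]=O`. The product is one molecule, `[H]/N=[CH:4]\[C:5](C)(O)[O:8][CH:3]=O`. In the reactant C4 is the imine carbon and C3 the formyl carbon, and the two are bonded to each other. In the product C5 bears four single bonds: to the methyl group, to the hydroxyl group, to C4 and to O8. O8 in turn bears the formyl carbon C3. Between the two pictures C5-C4 forms, O8-C3 forms and C3-C4 breaks. C5-O8, drawn double in the acid, drops to a single bond. The four reacting atoms C5, O8, C3 and C4 make a ring of four at the transition state.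

Now the forecast. The forecaster reasoned that three bond changes in one step would demand a great deal of reorganisation. It reasoned that the carbon-carbon bond to be cut should be stabilised by conjugation with both the imine and the aldehyde. The forecaster thought that no lone pair and no proton transfer would help, and that the hydroxyl group on C5 would be a spectator. On the barrier it therefore expected a very high value. The forecaster judged the trade of bonds to be roughly balanced in energy, so it expected a central transition state. For C3-C4 it expected a bond well stretched but not severed. For C5-C4 it expected a somewhat longer distance, since it thought that carbon-carbon bond formation at a carbonyl carbon would wait for the pi bond to be disrupted.

Next, the geometry of the saddle point. The calculation gives 2.11 Å for C5-C4 and 1.64 Å for O8-C3 and 1.92 Å for C3-C4 at the transition state. A note on terms for later: by bond order is meant the Wiberg bond order in the IAO basis, by charge the IAO charge, at B3LYP-D3(BJ)/def2-SVP on the data set's geometries. On how far each bond has changed: C5-C4 stands at 34% of its change in bond order at the transition state, O8-C3 stands at 52% of its change in bond order, and C3-C4 stands at 55% of its change in bond order. Averaged, the three forming and breaking bonds have made 47% of their change in bond order on average. The calculation also gives a synchronicity of 0.86 at the transition state. For the carbonyl bond of the acid it gives a C5-O8 bond order of 1.18 at the transition state. The charges across the ring are a charge of 0.50 e on C5 and a charge of -0.44 e on O8.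

Then the energies, with the convention noted once: barriers are counted from the separate reactants, each as the data set optimised it on its own; unless something else is named they are given in electronic energy, in the gas phase, at B3LYP-D3/TZVP. The saddle point and the energies, at B3LYP-D3/TZVP, come from the RGD1 data set, which assigned the saddle point to this reaction with a trained classifier and reports no path followed from it at a DFT level; ours, on the data set's geometries, are the bond orders and charges, at B3LYP-D3(BJ)/def2-SVP. For the forward direction the calculation gives a 61.3 kcal/mol barrier in electronic energy at B3LYP-D3/TZVP in the gas phase (above the separate reactants, each as the data set optimised it on its own). Between the two sides it gives a -11.8 kcal/mol reaction energy in electronic energy at B3LYP-D3/TZVP in the gas phase (between the molecules of the two sides, each as the data set optimised it on its own). At this level the calculation thus puts the reaction further downhill than the forecaster's guess of a roughly balanced trade of bonds. For the way back it gives a 73.1 kcal/mol reverse barrier in electronic energy at B3LYP-D3/TZVP in the gas phase (above the product as the data set optimised it on its own).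

Now item by item. On the barrier: the blind forecast of 55.0 kcal/mol for the barrier in electronic energy at B3LYP-D3/TZVP in the gas phase (above the separate reactants, each as the data set optimised it on its own) was 6.3 kcal/mol too low. On the look of the saddle point: the blind forecast that the transition state would be central holds: the saddle point is central. On the forming carbon-carbon bond: the blind forecast of 2.18 Å for C5-C4 at the transition state was 0.07 Å too long, which counts as a hit. On the breaking carbon-carbon bond: the forecast of 2.02 Å for C3-C4 was 0.10 Å too long, which counts as a hit.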